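`Fc1ccc([C:7]#[N+:5][CH2-:8])cc1.c1coc([C:4]#[N:3])n1>>Fc1ccc([C:7]2=[N:5][CH2:8][N:3]=[C:4]2c2ncco2)cc1`

`Fc1ccc([C:7]#[N+:5][CH2-:8])cc1.FC(F)(F)[C:4]#[N:3]>>Fc1ccc([C:7]2=[N:5][CH2:8][N:3]=[C:4]2C(F)(F)F)cc1`

The pair shown is made of two reactions of a single class: from left to right as drawn, a 1,3-dipolar cycloaddition of a nitrile ylide to a cyano group each time.

Both reactions start from the same nitrile ylide: a para-fluorophenyl group on C7, then N5 with the formal plus charge, then the methylene end C8 with the formal minus charge. The partner on the left-hand side is a nitrile each time, with C4 triple-bonded to N3. On the right-hand side of each reaction stands one neutral molecule with a five-membered ring. That ring runs C7, N5, C8, N3, C4 and back to C7.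

Two new bonds appear in the drawing, the same two in both members. C7-C4 forms, joining the aryl-bearing carbon to the nitrile carbon. C8-N3 forms, joining the methylene end to the nitrile nitrogen. No bond is gone outright. The two triple bonds of the left-hand side are drawn as double bonds on the right: C4-N3 is one, and the other joins the aryl-bearing carbon to the ylide nitrogen. The formal charges on N5 and C8 are gone.

The one change between the members is the group on C4. In the oxazol-2-yl member it is an oxazole ring, attached through the ring carbon that lies between its oxygen and its nitrogen. In the trifluoromethyl member it is a carbon carrying three fluorines. On both sides of both reactions this group sits directly on C4, an atom whose bonds change. On the right-hand side it hangs off the new ring at that atom.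

Structures are not part of the comparison: reactants and products are those optimised at B3LYP-D3(BJ)/def2-SVP for both levels; for both members the reaction energy is taken between the separate, relaxed molecules of the two sides, right-hand side less left-hand side; the reaction energies compared are electronic ones, for the gas phase; which member has the lower, that is the more negative, reaction energy is said only for differences above 1.0 kcal/mol.

Taken at B3LYP/def2-SVP, the reaction energy is -58.8 kcal/mol in the oxazol-2-yl member's case and -64.0 kcal/mol in the trifluoromethyl member's; the difference comes to 5.2 kcal/mol, and the lower value belongs to the trifluoromethyl member.

For the reaction energy at B3LYP-D3(BJ)/def2-SVP the calculation returns -65.6 kcal/mol for the oxazol-2-yl member and -70.4 kcal/mol for the trifluoromethyl member; the two differ by 4.8 kcal/mol, with the trifluoromethyl member the lower.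

The trifluoromethyl member's reaction energy less the oxazol-2-yl member's equals the energy of an exchange on paper, in which the trifluoromethyl member's reaction runs forwards and the oxazol-2-yl member's backwards.

As the level changes, the oxazol-2-yl member's reaction energy shifts by -6.8 kcal/mol, the trifluoromethyl member's by -6.4 kcal/mol; the difference between the two changes by 0.4 kcal/mol, from -5.2 kcal/mol to -4.8 kcal/mol.

For 38 pairs from 30 reactions of the class, the median sizes are 6.1 kcal/mol for the shift of a reaction energy and 0.9 kcal/mol for the change of a difference; in eight pairs out of ten the change stays at 1.8 kcal/mol or less; ranking is possible at B3LYP/def2-SVP for 31 pairs: at B3LYP-D3(BJ)/def2-SVP the ranking comes out the same in 21, opposite in 1, too close to call in 9; that count includes this pair.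

On a further pair from this class, the difference at B3LYP-D3(BJ)/def2-SVP can be put equal to the one at B3LYP/def2-SVP, a rule that is off by 1.8 kcal/mol or less eight times out of ten; in 21 of the 31 ranked pairs the lower member stays the same; the 0.9 kcal/mol of a difference compares with 6.1 kcal/mol for a reaction energy on its own: at least double; the counts compare one setting with the other and give no verdict on either level.

Held against that rule, this pair's difference changes by 0.4 kcal/mol, within the rule's 1.8 kcal/mol; at B3LYP/def2-SVP as at B3LYP-D3(BJ)/def2-SVP, the lower reaction energy belongs to the trifluoromethyl member.

How often such an estimate holds was counted on some computed cases of the class; for further cases it may hold less often.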